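In `C[C:3]#[N+:1][O-:5].FC(F)(F)Oc1ccc([C:9]#[N:6])cc1>>C[c:3]1[n:1][o:5][c:9](-c2ccc(OC(F)(F)F)cc2)[n:6]1` you have two bonds to make, C3-N6 and O5-C9, and the drawing shows no bond that breaks. As drawn, from left to right, this step is a 1,3-dipolar cycloaddition of a nitrile oxide to a nitrile. Partner A is `C[C:3]#[N+:1][O-:5]`, which bears N1, C3 and O5, and partner B is `[N:6]#[C:9]c1ccc(OC(F)(F)F)cc1`, which bears N6 and C9. Now look around the reacting atoms. C3 carries a methyl group, and C9 carries a benzene ring with a trifluoromethoxy group at the opposite ring position. C3 is triple-bonded to N1, and C9 is triple-bonded to N6. The new ring has five atoms: C3, N1, O5, C9 and N6. You can read all of this from the drawing alone, and it leaves you with some open questions. How long are the new contacts at the saddle point? How far has each bond travelled? Which partner gives electrons to the other? How high is the climb, and what does it cost to bend each partner into shape?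

Start with the geometry. The optimised saddle point has C3-N6 at 2.03 Å and O5-C9 at 2.25 Å at the transition state. Now compare a C3-N6 distance of 1.38 Å at the product end of the path and an O5-C9 distance of 1.34 Å.

How far have the bonds come? By bond order is meant the Wiberg bond order in the IAO basis, by charge the IAO charge, at B3LYP-D3(BJ)/def2-SVP. The bond order of C3-N6 at the transition state, 0.31, is larger than that of O5-C9, 0.21. In terms of progress, C3-N6 has made 25% of its change in bond order at the transition state, and O5-C9 has made 19% of its change in bond order. And what about the bonds already present in the partners? The saddle point has a bond order of 2.14 for C3-N1, a bond order of 2.55 for N6-C9 and a bond order of 1.33 for N1-O5. Where does that put the saddle point on the way from reactant to product? This is an early transition state. And how does the path run? Along the path the bonds change in one stage.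

Which partner gives electrons? Take the orbitals: the gap from the HOMO of partner A to the LUMO of partner B at B3LYP-D3(BJ)/def2-SVP, 5.0 eV, is smaller than the gap from the HOMO of partner B to the LUMO of partner A at B3LYP-D3(BJ)/def2-SVP, 8.2 eV. Across the saddle point you find a net charge of 0.01 e on partner A at the transition state and a net charge of -0.01 e on partner B at the transition state.

Now the energies. The level is B3LYP-D3(BJ)/def2-TZVP//B3LYP-D3(BJ)/def2-SVP in the gas phase and the energies are given in electronic energy, unless something else is named; a barrier is counted from the complex of the two partners. How high is the climb? The calculation gives a barrier of 19.4 kcal/mol in electronic energy above the complex of the two partners at B3LYP-D3(BJ)/def2-TZVP//B3LYP-D3(BJ)/def2-SVP in the gas phase. And what does the bending cost? The electronic distortion energy of partner B at B3LYP-D3(BJ)/def2-SVP in the gas phase, 4.7 kcal/mol, is smaller than that of partner A, 21.7 kcal/mol. The two bent partners meet with an electronic interaction energy of -16.9 kcal/mol between the two distorted partners at the transition state at B3LYP-D3(BJ)/def2-SVP in the gas phase. Where does the step end? It ends with a reaction energy of -44.8 kcal/mol in electronic energy between the minima at the two ends of the path at B3LYP-D3(BJ)/def2-TZVP//B3LYP-D3(BJ)/def2-SVP in the gas phase.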